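Problem: `O=C1C[CH2:4][C:3](=O)[CH2:2][C:7]1=O>>O=[C:3]=[CH2:2].O=C1C[CH2:4][C:7]1=O`. A six-membered ring with three ketone groups gives ketene and a four-membered ring with two ketone groups. How high is the barrier, and what is the reaction energy? The convention: energies are given in electronic energy at B3LYP-D3/TZVP in the gas phase, unless something else is named, and a barrier is counted from the reactant as the data set optimised it on its own. The energies are the RGD1 data set's own, at B3LYP-D3/TZVP; the set assigned the saddle point to this reaction with a trained classifier and reports no path followed from it at a DFT level; bond orders and charges are ours, at B3LYP-D3(BJ)/def2-SVP on the data set's geometries.

Solution, for my own later reading. I begin with the reactant `O=C1C[CH2:4][C:3](=O)[CH2:2][C:7]1=O` and read the ring. C3 is a carbonyl carbon with two ring neighbours, the methylene C4 and the methylene C2. C2 is bonded on its other side to C7, a second carbonyl carbon. The products are `O=[C:3]=[CH2:2]` and `O=C1C[CH2:4][C:7]1=O`. Ketene holds C2 and C3, so this two-carbon unit is cut out of the ring. That means C2-C7 breaks and C4-C3 breaks. The two ring atoms left open are C4 and C7, and C4-C7 forms, which gives the four-membered product ring. C2-C3 rises to a double bond in ketene.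

What kind of transition state does this give? The reacting atoms C2, C3, C4 and C7 form a ring of four atoms at the saddle point, with two bonds breaking and one forming around it.

What do the three distances look like there? The calculation gives 2.06 Å for C4-C7 and 2.35 Å for C2-C7 and 2.12 Å for C4-C3 at the transition state.

How far has each bond come? A word on the measures: the charges are IAO charges and the bond orders are of Wiberg's kind, in the IAO basis, at B3LYP-D3(BJ)/def2-SVP on the data set's geometries. For the new bond, C4-C7 has made 40% of its change in bond order at the transition state. For the two breaking bonds, C2-C7 has made 78% of its change in bond order, and C4-C3 has made 66% of its change in bond order. Comparing the new bond with each breaking one: at the transition state, C4-C7 is less advanced than C2-C7, and C4-C3 is further along than C4-C7 at the transition state. The ketene bond itself appears in the calculation as C2-C3 with a bond order of 1.41 at the transition state.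

Do the bonds change evenly, and where does the saddle point lie? The calculation gives a synchronicity of 0.83 at the transition state. On the average, the three forming and breaking bonds have made 61% of their change in bond order on average at the transition state, and the saddle point is late.

Is charge built up on the four reacting atoms? On the carbonyl carbons the calculation puts a charge of 0.32 e on C7 at the transition state and a charge of 0.40 e on C3. On the methylene carbons it puts a charge of -0.45 e on C2 and a charge of -0.37 e on C4.

Now the energies. How high is the climb? The calculation gives a barrier of 80.4 kcal/mol in electronic energy at B3LYP-D3/TZVP in the gas phase (above the reactant as the data set optimised it on its own). Where do the two products stand? The calculation gives a reaction energy of 40.1 kcal/mol in electronic energy at B3LYP-D3/TZVP in the gas phase (between the molecules of the two sides, each as the data set optimised it on its own). And the way back, ketene adding into the four-membered ring? For that the calculation gives a reverse barrier of 40.3 kcal/mol in electronic energy at B3LYP-D3/TZVP in the gas phase (above the separate products, each as the data set optimised it on its own).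

Answer: a barrier of 80.4 kcal/mol in electronic energy at B3LYP-D3/TZVP in the gas phase (above the reactant as the data set optimised it on its own); a reaction energy of 40.1 kcal/mol in electronic energy at B3LYP-D3/TZVP in the gas phase (between the molecules of the two sides, each as the data set optimised it on its own).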